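Student: For this cycloaddition, what number do I quote when somebody asks me for the barrier?

Tutor: Start with the structures. The diene is `[CH2:9]=[CH:7][C:5](=[CH2:1])C(F)(F)F`, and its trifluoromethyl group sits on the inner carbon C5, between the methylene end C1 and the carbon C7. The other molecule is `[CH2:8]=[CH:6]C=O`, with its aldehyde group on C6, next to the methylene end C8. In the product `O=C[C@@H:6]1[CH2:9][CH:7]=[C:5](C(F)(F)F)[CH2:1][CH2:8]1` two bonds are new. C9-C6 forms and C1-C8 forms. C9-C7, C5-C1 and C6-C8 each drop to a single bond, and C7-C5 rises to a double bond. At the transition state the reacting atoms form a ring of six atoms, exo, with the diene s-cis.

From the structures alone, the forecaster reasoned that the aldehyde group should bring the barrier down relative to a plain alkene. It reasoned that the trifluoromethyl group also pulls electrons, so the pairing would be mismatched and the barrier should go back up somewhat. The forecaster judged that the orientation of the two groups would cost nothing extra. For the reaction energy, the forecaster argued that trading two pi bonds for two sigma bonds should release a great deal of energy, and that the two groups should change this little.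

Now a convention is needed: barriers are counted from the separated molecules; unless something else is named they are given in electronic energy, in the gas phase, at ωB97M-V/def2-TZVP//B3LYP-D3(BJ)/def2-SVP. For the saddle point the calculation finds a 16.0 kcal/mol barrier in electronic energy above the separated molecules at ωB97M-V/def2-TZVP//B3LYP-D3(BJ)/def2-SVP in the gas phase. On this number, the blind forecast of 18.0 kcal/mol for the barrier in electronic energy above the separated molecules at ωB97M-V/def2-TZVP//B3LYP-D3(BJ)/def2-SVP in the gas phase lies 2.0 kcal/mol over the calculated value and counts as a hit. As for the energy of the whole step, the blind forecast of -40.0 kcal/mol for the reaction energy in electronic energy between the separate, relaxed molecules of the two sides at ωB97M-V/def2-TZVP//B3LYP-D3(BJ)/def2-SVP in the gas phase lies 8.5 kcal/mol over the calculated value.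

The same saddle point carries other numbers as well. With the vibrations counted in, going from electronic energy to electronic energy with zero-point energy at B3LYP-D3(BJ)/def2-SVP in the gas phase raises the barrier, counted from the separated molecules, by 1.9 kcal/mol. Next in line, going from electronic energy to enthalpy at B3LYP-D3(BJ)/def2-SVP in the gas phase raises the barrier, counted from the separated molecules, by 1.1 kcal/mol. The step to free energy is a different matter: going from electronic energy to free energy (harmonic, 1 atm) at B3LYP-D3(BJ)/def2-SVP in the gas phase raises the barrier, counted from the separated molecules, by 14.2 kcal/mol. This gives a 30.2 kcal/mol barrier in free energy (harmonic, 1 atm) above the separated molecules at ωB97M-V/def2-TZVP//B3LYP-D3(BJ)/def2-SVP in the gas phase.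

The treatment of low modes after Grimme places each vibration's entropy between that of a harmonic oscillator and that of a free rotor, closer to the rotor the softer the vibration is, while zero-point energy and enthalpy stay harmonic. Treated this way, the saddle point has a 31.0 kcal/mol barrier in free energy (low modes after Grimme, 1 atm) above the separated molecules at ωB97M-V/def2-TZVP//B3LYP-D3(BJ)/def2-SVP in the gas phase. Changing the standard state as well leaves a 29.1 kcal/mol barrier in free energy (low modes after Grimme, 1 M) above the separated molecules at ωB97M-V/def2-TZVP//B3LYP-D3(BJ)/def2-SVP in the gas phase.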